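I start with the bonds in `COC(OC)[c:9]1[n:8][n:2][n:7](-c2ccccc2)[n:3]1>>COC(OC)[C:9]#[N+:3][N-:7]c1ccccc1.[N:8]#[N:2]`. Which have to go, and which have to be made? C9-N8 breaks. N7-N2 breaks. Those two bonds are lost as drawn, and no new bond joins atoms that were apart.

I read the left side. The reactant has a five-membered ring of one carbon and four nitrogens. C9 is the ring carbon, and it carries a carbon with two methoxy groups. N7 carries the phenyl group. N8 and N2 are neighbours in the ring, between C9 and N7. N3 closes the ring between N7 and C9.

Now the right side. N8 and N2 leave as dinitrogen, drawn with a triple bond. What remains is an open chain: C9 is triple-bonded to N3, N3 is bonded to N7, and the phenyl group is still on N7. N3 carries a formal plus charge and N7 a formal minus charge. As drawn, from left to right, this step is a loss of dinitrogen from a 2,5-disubstituted tetrazole to a nitrile imine.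

I have one step and two questions. How high is its saddle point, and how far does that number differ from level to level? What does the reaction energy come to at each level?

The saddle point and the minima on both sides were optimised at B3LYP-D3(BJ)/def2-SVP. Every other level here is a single point on those geometries. What follows is electronic energy at B3LYP-D3(BJ)/def2-SVP in the gas phase wherever nothing else is named, with each barrier counted from the reactant at its lowest located minimum.

I take the geometry's own level now. The calculation gives the step a 39.3 kcal/mol barrier in electronic energy above the reactant at its lowest located minimum at B3LYP-D3(BJ)/def2-SVP in the gas phase. For the step as a whole I note a reaction energy of 21.0 kcal/mol in electronic energy between the separate, relaxed molecules of the two sides at B3LYP-D3(BJ)/def2-SVP in the gas phase.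

Next I keep the geometries and take the level with the same basis set and another functional. On those geometries I get a 48.0 kcal/mol barrier in electronic energy above the reactant at its lowest located minimum at PBE0-D3(BJ)/def2-SVP//B3LYP-D3(BJ)/def2-SVP in the gas phase. Between the two sides I write down a reaction energy of 31.1 kcal/mol in electronic energy between the separate, relaxed molecules of the two sides at PBE0-D3(BJ)/def2-SVP//B3LYP-D3(BJ)/def2-SVP in the gas phase. Set against B3LYP-D3(BJ)/def2-SVP, PBE0-D3(BJ)/def2-SVP//B3LYP-D3(BJ)/def2-SVP raises the barrier, counted from the reactant at its lowest located minimum, by 8.7 kcal/mol, both in electronic energy in the gas phase.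

Last comes the level with another functional and another basis set. On the same geometries I now read a 46.4 kcal/mol barrier in electronic energy above the reactant at its lowest located minimum at M06-2X/def2-TZVP//B3LYP-D3(BJ)/def2-SVP in the gas phase. For the step as a whole I now have a reaction energy of 18.0 kcal/mol in electronic energy between the separate, relaxed molecules of the two sides at M06-2X/def2-TZVP//B3LYP-D3(BJ)/def2-SVP in the gas phase. Set against B3LYP-D3(BJ)/def2-SVP, M06-2X/def2-TZVP//B3LYP-D3(BJ)/def2-SVP raises the barrier, counted from the reactant at its lowest located minimum, by 7.1 kcal/mol, both in electronic energy in the gas phase.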